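Faced with `Fc1ccccc1-[n:4]1[n:5][cH:8][n:1][n:6]1>>Fc1ccccc1[N-:4][N+:5]#[CH:8].[N:1]#[N:6]`, the forecaster reasoned that the stabilisation of the ring would have to be paid for in this step. The step drawn here, read from left to right, is a loss of dinitrogen from a 2-substituted tetrazole to a nitrile imine. Before any energy comes in, what does the drawing itself settle? The five-membered ring holds N4, N5, C8, N1 and N6 in that sequence. The fluorinated aryl ring stands on N4, and C8 carries a hydrogen. C8-N1 and N4-N6 break. N1 and N6 leave as dinitrogen, joined by a triple bond as drawn. The remaining chain runs from N4 through N5 to C8, with a formal negative charge on N4, a formal positive charge on N5 and a triple bond between N5 and C8.

That much is given by the structures. The drawing leaves open how the path gets there, and the questions are how high, how stretched and how far along.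

On the height, the forecaster argued that the aryl ring on N4 would ease the climb somewhat by taking up negative charge. It reasoned that C8 would get no such help from its lone hydrogen, and that the ring would still have to be given up. On the stretching, the forecaster expected C8-N1 to be drawn out further than N4-N6. It mistook the carbon-nitrogen bond for the weaker of the two, which in such a ring is the nitrogen-nitrogen bond, and reasoned that the nitrogen end would be held back by negative charge spreading into the aryl ring. For the look of the transition state, the forecaster expected a late one. It reasoned that the products would not be strongly downhill in electronic energy, and that the stabilisation of the ring would be lost early in the motion. The forecaster guessed a figure for the barrier and one for each of the two lengths.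

Can any of this be checked? Only against a stated convention. Unless the sentence names something else, read every energy as electronic energy at PBE0-D3(BJ)/def2-TZVP on geometries from B3LYP-D3(BJ)/def2-SVP in the gas phase and every barrier as measured from the minimum at the reactant end of the path. How high, then, is the climb? The calculation gives a barrier of 44.2 kcal/mol at PBE0-D3(BJ)/def2-TZVP//B3LYP-D3(BJ)/def2-SVP in the gas phase, in electronic energy, above the minimum at the reactant end of the path. The blind forecast of 44.0 kcal/mol for the barrier in electronic energy above the minimum at the reactant end of the path at PBE0-D3(BJ)/def2-TZVP//B3LYP-D3(BJ)/def2-SVP in the gas phase turned out 0.2 kcal/mol too low, which counts as a hit. What waits at the far end of the path? Next comes a 23.3 kcal/mol reaction energy at PBE0-D3(BJ)/def2-TZVP//B3LYP-D3(BJ)/def2-SVP in the gas phase, in electronic energy, between the minima at the two ends of the path.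

Now the distances, one bond at a time. What is C8-N1 at the start, and where has it got to at the saddle point? The path opens with a C8-N1 distance of 1.36 Å at the reactant end of the path and arrives at a C8-N1 distance of 1.77 Å at the transition state. The forecast of 2.05 Å for C8-N1 turned out 0.28 Å too long. The same two questions go to N4-N6. The computed values are an N4-N6 distance of 1.34 Å at the reactant end of the path and an N4-N6 distance of 2.27 Å at the transition state. The forecast of 1.95 Å for N4-N6 turned out 0.32 Å too short.

Lengths still leave the bonding itself to be asked about. By bond order is meant the Wiberg bond order in the IAO basis, by charge the IAO charge, at B3LYP-D3(BJ)/def2-SVP. What is left of the two breaking bonds at the saddle point? The transition state has a bond order of 0.55 for C8-N1 at the transition state and a bond order of 0.26 for N4-N6. And the two bonds whose order climbs on the way to the products? The same structure has a bond order of 1.90 for C8-N5 and a bond order of 2.55 for N6-N1.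

Does the path stop anywhere on the way? The path runs in two stages through a single transition state, with no minimum between them. In what sequence do the breaking bonds move? Along the path N4-N6 changes before C8-N1. How even is the change across the bonds? The calculation reports a synchronicity of 0.86 at the transition state. How far have the bonds come by the top of the climb? C8-N1 has covered 60% of the way to its product bond order at the transition state, and N4-N6 has covered 80% of the way to its product bond order. The two breaking bonds have made 70% of their change in bond order on average. The blind forecast that the transition state would be late holds: the transition state is late. PBE0-D3(BJ)/def2-TZVP puts this step's reaction energy too high: on the same geometries ωB97M-V/def2-TZVP gives +18.6 kcal/mol.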